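In `COc1ccc([C-:3]([CH:7]=[CH2:9])[N+:6](C)=[CH2:5])cc1>>COc1ccc([C:3]2=[CH:7][CH2:9][CH2:5][N:6]2C)cc1` the bond to make is C5-C9. N6-C5 drops to a single bond, and C7-C9 drops to a single bond. The step drawn here, read from left to right, is a 1,5-electrocyclisation of a C-vinyl azomethine ylide.

The starting molecule `[CH2:9]=[CH:7][C-:3](c1ccc(OC)cc1)[N+:6](=[CH2:5])C` carries two formal charges on neighbouring atoms: the negative one on the carbon C3 and the positive one on the nitrogen N6. C3 bears three groups: a benzene ring with a methoxy group in the para position, the vinyl group made up of C7 and C9, and N6. C7 is the inner vinyl carbon and bears one hydrogen, while C9 is a methylene end with two hydrogens. N6 bears a methyl group and C3, and it is double-bonded to C5, a second methylene end. The five atoms C9, C7, C3, N6 and C5 therefore form an open chain with a methylene end at each terminus, and these two ends are the atoms to be joined. The methoxy-substituted ring and the methyl group on N6 stay outside the bond changes.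

C5-C9 forms and closes the chain, and C3-C7 rises to a double bond. New in `COc1ccc([C:3]2=[CH:7][CH2:9][CH2:5][N:6]2C)cc1` is a five-membered ring of N6, C3, C7, C9 and C5, with a double bond between C3 and C7 and no formal charge. C3 now bears the methoxy-substituted ring, and N6 is a neutral amine nitrogen.

Geometries from B3LYP-D3(BJ)/def2-SVP; on them electronic energies in the gas phase, barriers from the reactant at its lowest located minimum. At B3LYP/def2-SVP this step's barrier is 10.5 kcal/mol, at B3LYP-D3(BJ)/def2-SVP 10.5 kcal/mol: a move by 0.0 kcal/mol. For that change the class's median is -0.5 kcal/mol over 49 steps computed alike; eight of ten lie between -1.0 kcal/mol and +0.1 kcal/mol; this step lies inside that span. Between B3LYP/def2-SVP and B3LYP-D3(BJ)/def2-SVP the class's median move is small, -0.5 kcal/mol: on a next step of this class computed alike it is the allowance that counts: 0.6 kcal/mol around the barrier at B3LYP/def2-SVP with the median added, as in eight of ten or more of these steps. For this step the sum is 10.0 kcal/mol and the barrier at B3LYP-D3(BJ)/def2-SVP 10.5 kcal/mol: 0.5 kcal/mol apart, within the allowance; with nothing added the two barriers lie 0.0 kcal/mol apart; this step is one of the 49 steps counted.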